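A: Start from `CC1=CS[C@H]1c1cccnc1`. It holds a four-membered ring of one sulfur and three carbons. One ring carbon bears a methyl group, its neighbour bears a pyridyl group and one hydrogen, and the third bears one hydrogen and nothing else.

B: Put labels on that and draw the whole step.

A: As labelled, the step is `C[C:9]1=[CH:6][S:2][C@H:8]1c1cccnc1>>C/[C:9]([CH:6]=[S:2])=[CH:8]\c1cccnc1`. C9 carries the methyl group and stands between C6 and C8. C8 carries the pyridyl group and is bonded to S2. C6 is bonded to S2 on one side and doubly bonded to C9 on the other.

B: So the sulfur has two ring carbons as neighbours. Which one stays on it?

A: C6. On the right of the arrow S2 has one neighbour, and that is C6. S2-C8 breaks, so the ring is open and a chain remains.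

B: And the double bond of the ring?

A: The chain carries two double bonds as drawn: one from carbon to sulfur at its end, and one between C9 and C8. The ring as drawn has one double bond outside the pyridine, so the single bond that is lost pays for the extra one.

B: Does a hydrogen change places? Does the pyridine ring take part?

A: Every carbon keeps its hydrogens, and the bonds of the pyridine ring are the same on both sides. The group stays on C8. C8 is drawn as a stereocentre on the left. On the right it is a doubly bonded carbon, with the pyridyl group and the methyl group drawn on one side of C9-C8.

B: How high is the pass between ring and chain?

A: No structure was relaxed in a solvent: each number there rests on single points at the gas-phase geometries and is set against the gas phase; energies are electronic, at B3LYP-D3(BJ)/def2-SVP, the barrier counted from the minimum at the reactant end of the path; 0.5 kcal/mol or less counts as about the same. The calculation finds for this ring opening a barrier of 18.6 kcal/mol in the gas phase.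

B: Acetonitrile lowers the barrier by 1.3 kcal/mol in the conductor-like model and lowers it by 1.6 kcal/mol in SMD.

A: Toluene lowers the barrier by 0.7 kcal/mol in the conductor-like model and lowers it by 1.1 kcal/mol in SMD.

B: Acetonitrile leaves the barrier 0.6 kcal/mol below where toluene leaves it, both in the conductor-like model.

A: By charge is meant the IAO charge. The labelled atoms are the ring sulfur S2 and the ring carbons C6, C8 and C9: S2-C8 breaks, S2-C6 rises to a double bond, C9-C8 rises to a double bond, and C6-C9 drops to a single bond.

B: Signs aside, the labelled atoms bear about as much charge at the transition state as at the reactant end of the path. In every 100 steps computed alike whose labelled atoms bear about as much charge, signs aside, at the transition state, acetonitrile in the conductor-like model lowers the barrier in 51, raises it in 16 and leaves it about the same in 33: this step belongs to the 51 with the lower barrier; in SMD acetonitrile lowers this step's barrier. With the geometries unchanged, a better level, ωB97M-V/def2-TZVP, gives this step a gas-phase barrier of 25.8 kcal/mol.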